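What sits on the reacting atoms? Read it off the drawing, `C1COC([Se:4]C2OCCO2)O1.FC(F)(F)[C:8](=[O:6])[O:7][OH:1]>>C1COC([Se:4](C2OCCO2)=[O:1])O1.FC(F)(F)[C:8]([OH:6])=[O:7]`. Se4 carries two five-membered dioxolane rings, each bound through the ring carbon that stands between the two ring oxygens. On the other molecule, C8 carries a trifluoromethyl group, a doubly bonded O6 and a singly bonded O7. O7 is joined to O1, and O1 bears H1. As drawn, from left to right, this step is an oxidation of a selenide to the selenoxide by a peracid.

What do you have on the left? You have the selenide `C1COC([Se:4]C2OCCO2)O1`, with only two carbon neighbours on Se4, and the peracid `[O:6]=[C:8]([O:7][OH:1])C(F)(F)F`, with its oxygen-oxygen bond O1-O7. What stands on the right? First comes the selenoxide `[O:1]=[Se:4](C1OCCO1)C1OCCO1`, in which O1 stands on Se4 with a double bond, which gives Se4 three neighbours. Second comes trifluoroacetic acid `[O:7]=[C:8]([OH:6])C(F)(F)F`, in which the former H1 sits on O6.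

Which bonds are new? Se4-O1 forms, and H1-O6 forms. Which are gone? O1-O7 breaks, and O1-H1 breaks. Where do the two atoms go? O1 passes from O7 to Se4, and H1 passes from O1 to O6. What does the drawing show at C8? C8-O6 drops to a single bond, and O7-C8 rises to a double bond. O7 has C8 as its one partner on the right. What about formal charges? You will find none on any atom of the four molecules as drawn.

Each reaction energy is taken between the separate, relaxed molecules of the two sides; the geometries come from B3LYP-D3(BJ)/def2-SVP and stay the same at both levels; all energies are electronic energies in the gas phase. From B3LYP-D3(BJ)/def2-SVP to B3LYP-D3(BJ)/def2-TZVP this step's reaction energy goes from -28.1 kcal/mol to -33.7 kcal/mol, a shift of -5.6 kcal/mol. In this class, with 47 steps counted, the median shift is -7.0 kcal/mol and eight of ten fall between -7.6 kcal/mol and -5.8 kcal/mol; this step, one of those counted, lies over that span. With a further step of this class in hand, the estimate of the reaction energy at B3LYP-D3(BJ)/def2-TZVP is the value at B3LYP-D3(BJ)/def2-SVP less 7.0 kcal/mol, usually to within 1.2 kcal/mol, that span's farthest reach from its median; the margin is on the shift between the two levels alone, not on how accurate either level is. On this step: -28.1 kcal/mol less 7.0 kcal/mol gives -35.1 kcal/mol; the value computed at B3LYP-D3(BJ)/def2-TZVP is -33.7 kcal/mol, 1.4 kcal/mol away, outside the margin; without the median shift the two values lie 5.6 kcal/mol apart.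

How often such an estimate holds was counted on some computed cases of the class; for further cases it may hold less often.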